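You asked what happens in this step, and the groups beside the metal hold the answer: `c1ccc2c(c1)CCO[C@@H]2[C@H]1CCc2ccccc2[C:6]1=[O:4].[RuH:3]<-1<-2<-3<-4<-5<-6([O]CC[NH:1]1C)<-[cH]1[c]2(C)[cH]3[c]4(C)[cH]5[c]61C>>c1ccc2c(c1)CCO[C@@H]2[C@H]1CCc2ccccc2[C@H:6]1[OH:4].[Ru:3]<-1<-2<-3<-4<-56(<-[c]7([cH]5[c]1([cH]4[c]3(C)[cH]27)C)C)[N:1](C)CC[O]6`. In the starting complex Ru3 carries mesitylene and an amino alkoxide. A neural network potential named OrbMol v2 gave the energies and geometries. The alkoxide oxygen and N1 both sit on Ru3, joined by an ethylene chain, which closes a chelate ring around the metal. N1 carries a methyl group beside H1, and H3 sits on Ru3 as a hydride. The other molecule is a ketone: C6 carries O4 in a ring fused to benzene, and the ring carbon next to C6 bears an isochromanyl group. In kind, the step is a transfer of two hydrogens, one from ruthenium and one from nitrogen, to a carbonyl group. Keep your eye on H3 and H1, the atoms that travel between the partners. In the drawing C6-H3 and O4-H1 form, and Ru3-H3 and N1-H1 break. The ketone ends as an alcohol with a defined configuration at C6, and the ruthenium partner ends as an amido complex, with N1 and the alkoxide oxygen on Ru3.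

The drawing leaves three questions open. Do the partners stay together? Does the hydride travel alone, or do both hydrogens move in one stretch? What does the climb cost?

The two molecules make up a single complex at the start and at the end. Bond lengths at the start and the end are left out, as too few were checked. Now turn to the saddle point. At the saddle point Ru3-H3 reads 1.95 Å, and C6-H3 is 1.20 Å in the transition structure. N1-H1 is 1.17 Å in the transition state, and O4-H1 is 1.33 Å in the transition structure. At the transition state the angle Ru3-H3-C6 comes to 152°, and the angle N1-H1-O4 measures 172° in the transition structure. Ru3-N1 stands at 2.10 Å at the transition state, and O4-C6 is 1.33 Å at the transition state. The hydride still bridges metal and carbon at the transition state, nearer to carbon, while the proton is on the move. A stop on the way, at an ion pair in which only the hydride has moved, is not ruled out by this method, and it would mean a second saddle point.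

That leaves the cost. OrbMol v2 approximates ωB97M-V/def2-TZVPD; a small network taught at this level on like steps corrected the electronic energies. Electronic energies include no zero-point energy, and a hydrogen moves in this step. Gas-phase electronic energy is meant, measured from the starting form. The step takes a climb of 14.1 kcal/mol to the saddle point. The barrier is counted from one arrangement and conformer of the partners, and a lower one is not ruled out. The step ends 4.9 kcal/mol above its start, and that leaves 9.2 kcal/mol for the reverse step. The earlier and later steps of the cycle were not computed.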